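`CCC[CH2:5][CH2:8][S@:3](C)=[O:1]>>CCC[CH:5]=[CH2:8].C[S:3][OH:1]`

`COc1ccccc1[CH2:5][CH2:8][S@@:3](C)=[O:1]>>COc1ccccc1[CH:5]=[CH2:8].C[S:3][OH:1]`

As drawn, from left to right, either reaction is a sulfoxide syn elimination.

The propyl member and the 2-methoxyphenyl member share one reacting unit. The sulfur S3 of a sulfoxide carries a methyl group and the oxygen O1, and it is bonded to the methylene carbon C8; C8 is bonded to C5, which bears the hydrogen H5. In both reactions the H5-O1 bond forms, the H5-C5 bond and the C8-S3 bond break, C5-C8 rises to a double bond, and S3-O1 drops to a single bond. The one group that differs sits on C5, itself a reacting atom: C5 loses its bond to H5 and becomes one end of the new double bond. In the propyl member that group is an unbranched chain of three carbons, and the reactant is methyl pentyl sulfoxide. In the 2-methoxyphenyl member it is a benzene ring joined to C5 through one ring carbon, with a methoxy group on the adjacent ring carbon. No bond inside either group changes as drawn. Each member gives a terminal alkene, with C8 as its methylene end and the group still on C5. The second product is the same for both: methanesulfenic acid, in which S3 keeps its methyl group and O1 carries the former H5.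

The kind of energy and the level stay the same throughout: electronic energy, at B3LYP-D3(BJ)/def2-SVP; each structure is the one optimised in the gas phase, and the solvent model is laid on it by a single point; a barrier means, for both members, the height above the reactant at its lowest located minimum; which barrier is the lower is said only for gaps over 1.0 kcal/mol. In the gas phase the calculation gives 25.3 kcal/mol for the propyl member and 25.2 kcal/mol for the 2-methoxyphenyl member, a gap of 0.1 kcal/mol: too close to call. In a conductor-like polarizable continuum model of acetonitrile one finds a barrier of 28.5 kcal/mol for the propyl member and of 26.9 kcal/mol for the 2-methoxyphenyl member; between the two lies a gap of 1.6 kcal/mol, the 2-methoxyphenyl member being the lower. With the change of medium the propyl member's barrier moves by +3.2 kcal/mol and the 2-methoxyphenyl member's by +1.7 kcal/mol: the gap (the 2-methoxyphenyl member's barrier less the propyl member's) goes from -0.1 kcal/mol to -1.6 kcal/mol and so moves by 1.5 kcal/mol. Over 74 counted pairs, made of 69 reactions of this class, a single barrier moves by a median of 1.8 kcal/mol, the gap of a pair by a median of 0.5 kcal/mol, signs left aside; eight of ten gaps keep within 1.5 kcal/mol; among the 59 pairs with a called gap in the gas phase the order is the same in the conductor-like model of acetonitrile for 53, the other way round for 2 and too close to call for 4; this pair is one of those counted. If a further pair of this class is in question, take the gap in the gas phase as the estimate of the gap in the conductor-like model of acetonitrile, usually to within 1.5 kcal/mol; the barriers themselves move at least twice as far: 1.8 kcal/mol in the median against 0.5 kcal/mol; none of these numbers says how accurate the continuum model is. This pair's gap moves by 1.5 kcal/mol, within the 1.5 kcal/mol that eight of ten keep; the order of the two is too close to call in the gas phase and called in the conductor-like model of acetonitrile, with the 2-methoxyphenyl member the lower.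

How often such an estimate holds was counted on some computed cases of the class; for further cases it may hold less often.

Outside that comparison, on the same geometries, the more reliable ωB97M-V/def2-TZVP gives gas-phase barriers of 36.1 kcal/mol for the propyl member and 36.6 kcal/mol for the 2-methoxyphenyl member.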